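Take the step as drawn, `O=[N:9][CH2:6][CH:5](O)[CH3:7]>>O[CH:5]=[CH2:6].O=[N:9][CH3:7]`. One new bond has to be made, C7-N9, and two have to be broken, C5-C7 and C6-N9, while C5-C6 rises to a double bond. On the left, C5 carries the hydroxyl group and the methyl carbon C7, and it is joined to the methylene carbon C6, which holds the nitroso nitrogen N9. On the right, the hydroxyl group stays on C5, C5 and C6 share a double bond, and C7 is bonded to N9 in a separate molecule. So a methyl group swaps a carbon for a nitrogen, and one molecule comes apart into two.

The structures come from optimisation at B3LYP-D3(BJ)/def2-SVP: the saddle point and the minima on both sides. At the saddle point the reacting atoms C5, C6, N9 and C7 form a ring of four atoms.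

A chemist looking at this wants a few plain answers. How high is the climb to that saddle point? How far does that number differ from one level to the next, and how far does the reaction energy?

Barriers are counted from the minimum at the reactant end of the path; unless something else is named they are given in electronic energy, in the gas phase, at B3LYP-D3(BJ)/def2-SVP. The calculation finds a barrier in electronic energy above the minimum at the reactant end of the path at B3LYP-D3(BJ)/def2-SVP in the gas phase that comes to 63.2 kcal/mol. The step also carries a 13.1 kcal/mol reaction energy in electronic energy between the minima at the two ends of the path at B3LYP-D3(BJ)/def2-SVP in the gas phase.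

Now for the other levels, each of them a single point on those same optimised geometries. Start with the single point that keeps the basis set of the geometries, which yields a barrier in electronic energy above the minimum at the reactant end of the path at B3LYP/def2-SVP//B3LYP-D3(BJ)/def2-SVP in the gas phase that comes to 63.9 kcal/mol. Beside it stands an 11.3 kcal/mol reaction energy in electronic energy between the minima at the two ends of the path at B3LYP/def2-SVP//B3LYP-D3(BJ)/def2-SVP in the gas phase. Set against B3LYP-D3(BJ)/def2-SVP, B3LYP/def2-SVP//B3LYP-D3(BJ)/def2-SVP moves the barrier, counted from the minimum at the reactant end of the path, by 0.7 kcal/mol, which counts as about the same, both in electronic energy in the gas phase.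

Next comes a single point with a new functional and a new basis set. What does it make of the climb? This single point yields a barrier in electronic energy above the minimum at the reactant end of the path at M06-2X/def2-TZVP//B3LYP-D3(BJ)/def2-SVP in the gas phase that comes to 72.2 kcal/mol. For the overall step it has a 16.6 kcal/mol reaction energy in electronic energy between the minima at the two ends of the path at M06-2X/def2-TZVP//B3LYP-D3(BJ)/def2-SVP in the gas phase. Set against B3LYP-D3(BJ)/def2-SVP, M06-2X/def2-TZVP//B3LYP-D3(BJ)/def2-SVP raises the barrier, counted from the minimum at the reactant end of the path, by 9.0 kcal/mol, both in electronic energy in the gas phase.

That leaves one further functional on the basis set of the previous single point, and the climb there is a barrier in electronic energy above the minimum at the reactant end of the path at ωB97M-V/def2-TZVP//B3LYP-D3(BJ)/def2-SVP in the gas phase that comes to 72.8 kcal/mol. The two ends of the step are separated by a 16.3 kcal/mol reaction energy in electronic energy between the minima at the two ends of the path at ωB97M-V/def2-TZVP//B3LYP-D3(BJ)/def2-SVP in the gas phase. Set against B3LYP-D3(BJ)/def2-SVP, ωB97M-V/def2-TZVP//B3LYP-D3(BJ)/def2-SVP raises the barrier, counted from the minimum at the reactant end of the path, by 9.6 kcal/mol, both in electronic energy in the gas phase.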